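In `C[C:1](C)=[N+:3](CC#N)[B-:8](F)(F)[CH2:4][CH:2]=[CH2:9]>>C[C:1](C)([CH2:9][CH:2]=[CH2:4])[N:3](CC#N)[B:8](F)F`, two methyl groups sit on the imine carbon C1, and the imine nitrogen N3 carries a cyanomethyl group as well as boron B8. The step drawn here, read from left to right, is a transfer of the allyl group from boron to the imine carbon within the adduct of an allylborane with an imine, over a ring of six, giving an aminoborane. B8 holds two fluorine atoms and the allyl group, attached through its methylene carbon C4; C2 is the middle carbon of that group and C9 its terminal methylene carbon, joined to C2 by the double bond. As drawn, N3 has a formal positive charge and B8 a formal negative charge. The new carbon-carbon bond C9-C1 forms at the terminal carbon of the allyl group, and C4-B8 breaks. C9-C2 drops to a single bond, C2-C4 rises to a double bond, and N3-C1 drops to a single bond. In the product `[CH2:4]=[CH:2][CH2:9][C:1](C)(C)[N:3](CC#N)[B:8](F)F`, N3 and B8 are neutral as drawn, and C1 bears the allyl group through C9 beside its two methyl groups and N3, with C4 now the terminal methylene carbon.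

Geometries from B3LYP-D3(BJ)/def2-SVP; on them electronic energies in the gas phase, barriers from the reactant at its lowest located minimum. The path computed for this step runs through the boat saddle point, though the chair is lower in energy. From B3LYP-D3(BJ)/def2-SVP to ωB97M-V/def2-TZVP this step's barrier goes from 16.9 kcal/mol to 20.4 kcal/mol: by +3.5 kcal/mol. Computed alike, 192 steps of its class show a median move of +3.8 kcal/mol; between +2.8 kcal/mol and +4.7 kcal/mol fall eight of ten moves: this step lies inside that span. What carries over to a next step computed alike is the barrier at B3LYP-D3(BJ)/def2-SVP plus the class's median, with an allowance of 1.0 kcal/mol, as an estimate of the barrier at ωB97M-V/def2-TZVP: eight of ten or more of the steps counted came within the allowance. Taken as it is, this step's barrier at B3LYP-D3(BJ)/def2-SVP misses the one at ωB97M-V/def2-TZVP by 3.5 kcal/mol; the sum comes to 20.7 kcal/mol with the median, 0.3 kcal/mol away: within the allowance. The 192 steps counted include this step.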